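What comes to the mind of a forecaster who sees only `Brc1ccc([C:5]#[C:7][CH2:9][S:6][CH:1]=[CH2:4])cc1>>Brc1ccc([C:5]([CH2:4][CH:1]=[S:6])=[C:7]=[CH2:9])cc1`? The forecaster thought of a single cyclic transition state in which six atoms would take part.

As drawn, from left to right, this step is a propargyl Claisen-type [3,3]-sigmatropic rearrangement to an allene.

What does the drawing say, atom by atom? C5 carries the ring with the bromine and is triply bonded to C7. C7 is joined to the methylene carbon C9, and C9 is joined to S6. S6 carries the vinyl group, with C1 next to sulfur and C4 at the end of the chain. In the product C4-C5 is a new bond and S6-C9 is lost. C1-S6 rises to a double bond, C9-C7 rises to a double bond, and C4-C1 drops to a single bond. The former alkyne has become an allene with C7 at its centre, and C1 carries sulfur as a thioaldehyde.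

What should sulfur do to the cost of the step? The forecaster reasoned that the bond from S6 to C9 would be long and comparatively weak. It reasoned that losing this bond should cost less than in an oxygen analogue. It mistakenly expected the lone pairs on sulfur to stabilise a partial positive charge at C9 as the bond stretched, though such donation needs sulfur to stay bonded to that carbon and here it is leaving. The alkyne end should work the other way, since C5 and C7 would have to bend on the way to the allene. The forecaster concluded that this relief and this penalty should fix its figure for the free-energy barrier.

Where on the path should the transition state lie? The forecaster judged the thioaldehyde product to be of no special stability. It concluded that the transition state should sit near the middle of the path and clearly on neither side.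

How long should the two bonds be at that point? The forecaster pictured C4-C5 as partly formed there. It expected S6-C9 to start from a longer equilibrium length and to be stretched from there. The forecaster guessed one distance for each bond.

Now the calculation takes over, and the climb is the place to begin. Here the level is ωB97M-V/def2-TZVP//B3LYP-D3(BJ)/def2-SVP in the gas phase, energies are told in free energy (harmonic, 1 M) and a barrier is measured from the reactant at its lowest located minimum, save where something else is named. For this step the calculation gives a barrier of 30.8 kcal/mol above the reactant at its lowest located minimum, in free energy (harmonic, 1 M) at ωB97M-V/def2-TZVP//B3LYP-D3(BJ)/def2-SVP in the gas phase. The blind forecast of 29.0 kcal/mol for the barrier in free energy (harmonic, 1 M) above the reactant at its lowest located minimum at ωB97M-V/def2-TZVP//B3LYP-D3(BJ)/def2-SVP in the gas phase proved 1.8 kcal/mol too low, which counts as a hit. Beyond the summit comes a reaction energy of -1.9 kcal/mol between the reactant and the product, each at its lowest located minimum, in free energy (harmonic, 1 M) at ωB97M-V/def2-TZVP//B3LYP-D3(BJ)/def2-SVP in the gas phase.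

What kind of point is that summit? It is a saddle with a single imaginary frequency of 399i cm-1. C4-C5 makes up 73% of the stretching of the two forming and breaking bonds in the imaginary mode, and S6-C9 makes up 27% of the stretching of the two forming and breaking bonds in the imaginary mode.

What are the distances at that saddle? For the new bond the path ends with C4-C5 at 1.52 Å at the product end of the path, and the optimised transition state has C4-C5 at 2.11 Å at the transition state. The forecast of 2.20 Å for C4-C5 proved 0.09 Å too long, which counts as a hit. For the bond being broken the path opens with S6-C9 at 1.85 Å at the reactant end of the path, and the transition state shows S6-C9 at 2.38 Å at the transition state. The forecast of 2.45 Å for S6-C9 proved 0.07 Å too long, which counts as a hit.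

One question remains, the look of the transition state. By bond order is meant the Wiberg bond order in the IAO basis, by charge the IAO charge, at B3LYP-D3(BJ)/def2-SVP. The two bonds drawn as forming and breaking show a bond order of 0.39 for C4-C5 at the transition state and a bond order of 0.42 for S6-C9. Around the ring the calculation has a bond order of 1.44 for C1-S6 and a bond order of 1.51 for C9-C7. Beside them stand a bond order of 1.49 for C4-C1 and a bond order of 2.26 for C7-C5. C4-C5 stands at 40% of its change in bond order, and S6-C9 stands at 56% of its change in bond order. On average the two forming and breaking bonds stand at 48% of their change in bond order, with a synchronicity of 0.83 at the transition state. Along the path the bonds change in one stage. The blind forecast that the transition state would be central holds: the transition state is central.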